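A: Start from the drawing. The reactant is `C=C(O)[N:3](C)[O:2][CH:1]=C`. N3 carries a methyl group, a carbon that bears a hydroxyl group and a terminal methylene, and the oxygen O2. O2 in turn holds the vinyl carbon C1.

B: And the product?

A: `C=C(O)[N+:3](C)([O-:2])[CH:1]=C`. The vinyl group now sits on nitrogen. N3 has four substituents and a formal positive charge, and O2 keeps only its link to N3 and a formal negative charge.

B: So the vinyl carbon moves from oxygen to the neighbouring nitrogen. Which bonds change?

A: Two. N3-C1 forms, and C1-O2 breaks. The link between N3 and O2 is drawn single on both sides. The reacting atoms N3, O2 and C1 form a ring of three atoms at the transition state.

B: How high is the barrier of such a shift, before the case itself is looked at? We need relatives, and a convention for energies.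

A: The convention: unless something else is named, an energy here is an electronic energy at ωB97M-V/def2-TZVP on geometries from B3LYP-D3(BJ)/def2-SVP in the gas phase, and a barrier is counted from the minimum at the reactant end of the path. Now the relatives.

What makes these reactions one class: N3-C1 forms, and C1-O2 breaks; one reactant molecule; the RGD1 data set, computed anew at B3LYP-D3(BJ)/def2-SVP. Nothing else is shared by rule. The numbers of the class are counted over the 32 reactions of this class from the RGD1 data set that we have computed anew, each with a path of our own that joins its two ends.

B: Where does the middle of that set lie?

A: The anchor is a median barrier of the class of 52.5 kcal/mol in electronic energy above the minimum at the reactant end of the path. Beside it stands a median reaction energy of the class of 21.4 kcal/mol in electronic energy.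

B: That median is not this reaction's barrier. What does the card say for our molecule once our molecule is taken out of the count?

A: Here the class card's estimate of 52.5 kcal/mol for the barrier in electronic energy above the minimum at the reactant end of the path at ωB97M-V/def2-TZVP//B3LYP-D3(BJ)/def2-SVP in the gas phase, made without this reaction, came out 0.5 kcal/mol too low.

B: How reliable is this way of estimating over the set?

A: The test over the counted reactions yields a mean absolute error of 7.2 kcal/mol for the card's own estimate of the barrier in electronic energy (the median of the other members), each member left out in turn.

B: Then the case's own energies, plainly.

A: For this vinyl shift the calculation finds a 53.0 kcal/mol barrier in electronic energy above the minimum at the reactant end of the path at ωB97M-V/def2-TZVP//B3LYP-D3(BJ)/def2-SVP in the gas phase. The product end of the path comes with a reaction energy of 24.6 kcal/mol in electronic energy between the minima at the two ends of the path at ωB97M-V/def2-TZVP//B3LYP-D3(BJ)/def2-SVP in the gas phase.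

B: Where on the path does the saddle point sit, and which of the two bonds has come further? Say what the yardstick is.

A: For the yardstick, the bond orders are of Wiberg's kind, in the IAO basis, at B3LYP-D3(BJ)/def2-SVP. By it, the saddle point is late, and at the transition state, N3-C1 is further along than C1-O2.

B: Now the lengths. What does the set offer for the forming bond?

A: The counted transition states have a median N3-C1 length of 1.66 Å at the transition states of the class and a 10th-percentile N3-C1 length of 1.55 Å.

B: And for the breaking bond?

A: They give a median C1-O2 length of 1.76 Å and a 90th-percentile C1-O2 length of 2.04 Å.

B: How did the length estimates do for our case?

A: For the forming bond, the class card's estimate of 1.71 Å for N3-C1 at the transition state, made without this reaction, came out 0.13 Å too long. For the breaking bond, the class card's estimate of 1.80 Å for C1-O2 at the transition state, made without this reaction, came out 0.11 Å too long.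

B: And the optimised saddle point itself?

A: It has lengths of 1.58 Å for N3-C1 and 1.69 Å for C1-O2 at the transition state.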